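The ring of atoms in which the bonds change at the saddle point of `O=[C:8](O)[NH:9][CH:4]=[O:2]>>[H]/[N:9]=[CH:4]/[O:2][C:8](=O)O` has four members. In this step, as in every member of its class, a carbon-oxygen bond forms, a carbon-nitrogen bond breaks, a carbon-nitrogen single bond becomes a double bond and a carbon-oxygen double bond becomes a single bond; the members are steps that start from one molecule, all from two public data sets and recomputed here. Membership goes by the changing bonds and by which of them share an atom, not by what else the molecule bears; the largest member has 10 non-hydrogen atoms. The reactant is a carbamic acid with a formyl group on its nitrogen, six non-hydrogen atoms in all. C8 is the acid carbon: it bears a doubly bonded oxygen, a hydroxyl group and N9. N9 stands between the two carbons and carries one hydrogen, so both carbonyl groups of the molecule share this nitrogen. C4 is the formyl carbon: it bears one hydrogen and is doubly bonded to O2. Read along the chain, the four ring atoms run C8, N9, C4, O2, and the two ends of that chain, C8 and O2, have no bond between them in the reactant. The new bond C8-O2 forms between those ends, and N9-C8 breaks. The acid group is then attached to the formyl oxygen and has lost its link to the nitrogen. C4-O2 drops to a single bond, and N9-C4 rises to a double bond. New in the product is the oxygen bridge: O2 stands between the two carbons, and C8 bears three oxygens. N9 is now an imine nitrogen, bonded to C4 and its hydrogen alone. The two barriers told here count from the minimum at the reactant end of the path; in this class one molecule passes through the saddle point; all at B3LYP-D3(BJ)/def2-SVP, geometries and harmonic frequencies too, as an ideal gas at 298.15 K and 1 atm. To the electronic barrier are added the changes in zero-point energy and thermal enthalpy and the entropy term, which is minus the temperature times the change in entropy. This step's barrier: 48.3 kcal/mol in electronic energy, 47.1 kcal/mol in free energy; the correction is -1.2 kcal/mol. In the 111 steps counted for this class the median correction is -2.3 kcal/mol, four in five from -3.1 kcal/mol to -1.1 kcal/mol; this step's correction lies inside that range. For a further step of the class: its electronic barrier less 2.3 kcal/mol, margin 1.2 kcal/mol: enough in at least four of five counted steps. Applied here the rule yields 46.0 kcal/mol, the calculation 47.1 kcal/mol; that leaves 1.1 kcal/mol, which is inside the margin.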